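In `[H]/[O+:7]=[C-:6]\[CH2:9][C:3](N)=O>>N[C:3](=O)[C:6]([OH:7])=[CH2:9]`, the bonds to be made and broken both stand at C3: C3-C6 forms and C3-C9 breaks.

The steps of one class all share one pattern of changing bonds between the same elements; in this step a carbon-carbon bond forms, a carbon-carbon bond breaks, a carbon-carbon single bond becomes a double bond and a carbon-oxygen double bond becomes a single bond; the members are steps that start from one molecule, taken from a public data set and computed anew. In the steps of one class the same bonds change and the same ones share an atom; the members have at most 10 non-hydrogen atoms.

What is the reactant? It is an open chain of three carbons, C6, C9 and C3. C6 stands at the end of the chain, carries a formal negative charge and is bonded only to O7 and C9. O7 carries a formal positive charge and one hydrogen, and it is double-bonded to C6. C9 is a methylene group between C6 and C3. C3 is the carbon of a primary amide group, bearing an amino group and a carbonyl oxygen.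

What happens to the skeleton? C3, with its amino group and carbonyl oxygen, passes from C9 to the neighbouring C6. At the saddle point, C3, C6 and C9 form a three-membered ring, and O7 lies outside it.

What is new in the product? It is an enol. C6-C9 rises to a double bond and C6-O7 drops to a single bond. C6 now bears the hydroxyl group and the amide carbon, C9 is a terminal methylene group, and the formal charges are gone.

Gas phase, electronic energies, barriers from the minimum at the reactant end of the path; the geometries come from B3LYP-D3(BJ)/def2-SVP.

+0.4 kcal/mol: by so much this step's barrier moves from B3LYP/def2-SVP, 29.3 kcal/mol, to B3LYP-D3(BJ)/def2-SVP, 29.7 kcal/mol. Eight of ten of the 62 steps of its class computed alike show a move between -0.1 kcal/mol and +0.5 kcal/mol, with a median of +0.1 kcal/mol: this step lies inside that span. In the median the class hardly moves, by +0.1 kcal/mol: what matters is the allowance; what carries over to a next step computed alike is the barrier at B3LYP/def2-SVP plus the class's median, with an allowance of 0.4 kcal/mol, as an estimate of the barrier at B3LYP-D3(BJ)/def2-SVP: it held in eight of ten or more of these steps. Left as it stands, this step's 29.3 kcal/mol at B3LYP/def2-SVP lies 0.4 kcal/mol from its barrier at B3LYP-D3(BJ)/def2-SVP; the sum with the median, 29.4 kcal/mol, is 0.3 kcal/mol off, within the allowance. This step belongs to the 62 steps counted.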